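`C/[N:9]=[CH:2]/[C:3](C#N)=[C:8](/C)[CH3:4]`

Notes to self on this step. Read the groups off first. N9 carries a methyl group and is double-bonded to C2, which bears one hydrogen. C2 is joined to C3, and C3 carries the cyano group. C3 is double-bonded to C8, and C8 carries two methyl groups. One of these is C4, which holds H4.

The reaction as drawn: `C/[N:9]=[CH:2]/[C:3](C#N)=[C:8](/C)[CH3:4]>>C[NH:9]/[CH:2]=[C:3](/C#N)[C:8](C)=[CH2:4]`.

As drawn, from left to right, this step is a [1,5] sigmatropic shift of hydrogen from a methyl group, cis to the imine carbon and facing the lone pair of nitrogen, to the nitrogen of a 1-azadiene, giving a dienamine.

Two bonds are marked on the drawing: H4-C4 breaks and H4-N9 forms. In the same step C8-C3 drops to a single bond, C4-C8 rises to a double bond, C3-C2 rises to a double bond and C2-N9 drops to a single bond.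

What should happen, going by the structures? The forecaster reasoned that a nitrogen at the receiving end should make the barrier lower than in an all-carbon shift. It expected the cyano group on C3 to help by accepting density from the carbon chain. The forecaster thought the strong methyl carbon-hydrogen bond would have to stretch considerably before the hydrogen could bond to nitrogen, so H4-C4 should change before H4-N9. The forecaster expected the dienamine and the starting imine to lie close in energy, so the transition state should sit roughly midway. The whole shift should run as a single concerted stage through one transition state.

Now the path. Barriers are counted from the minimum at the reactant end of the path; unless something else is named they are given in electronic energy, in the gas phase, at B3LYP-D3(BJ)/def2-SVP. By bond order is meant the Wiberg bond order in the IAO basis, by charge the IAO charge.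

Start with the atoms C4, H4 and N9. 6% into the stretch of the path in which the bonds change, the electronic energy at B3LYP-D3(BJ)/def2-SVP in the gas phase stands at 9.0 kcal/mol above the minimum at the reactant end of the path; H4-N9 is 1.91 Å long (bond order 0.06), H4-C4 is 1.10 Å long (0.87).

Where does the transition state lie? The transition state comes at 47% of the stretch of the path in which the bonds change. The blind forecast that the transition state would be central holds: judged by how far the bond changes have come at the transition state, 51% on average (under 40% early, over 60% late), the transition state is central; the per cent of the stretch says where it lies on the way, which is another measure.

Next, the height of that saddle point. In the calculation the climb comes out as a 27.4 kcal/mol barrier in electronic energy above the minimum at the reactant end of the path at ωB97M-V/def2-TZVP//B3LYP-D3(BJ)/def2-SVP in the gas phase. Beside it stands a 23.3 kcal/mol barrier in electronic energy above the minimum at the reactant end of the path at B3LYP-D3(BJ)/def2-SVP in the gas phase. The blind forecast of 32.0 kcal/mol for the barrier in electronic energy above the minimum at the reactant end of the path at B3LYP-D3(BJ)/def2-SVP in the gas phase came out 8.7 kcal/mol too high.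

How do H4-C4 and H4-N9 compare at the transition state? H4-C4 and H4-N9 are about equally far along at the transition state. Now the sequence. The blind forecast that H4-C4 would change before H4-N9 along the path stays open: the calculation does not settle it. The forecast that the path would run in one stage holds: the path has a single stage.

On the far side of the saddle point, look again at C4, H4 and N9. 75% into the stretch of the path in which the bonds change, the electronic energy at B3LYP-D3(BJ)/def2-SVP in the gas phase stands at 12.2 kcal/mol above the minimum at the reactant end of the path; H4-N9 is 1.04 Å long (bond order 0.77), H4-C4 is 1.76 Å long (0.10).

The point at 75% of that stretch is not the path's end: its energy stands 12.2 kcal/mol above the minimum at the product end of the path. The calculation gives a 0.0 kcal/mol reaction energy in electronic energy between the minima at the two ends of the path at B3LYP-D3(BJ)/def2-SVP in the gas phase.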